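`[CH2:5]=[S+:3][O-:2].C/[CH:1]=[CH:8]\C=O`

The alkene carbon C1 of `C/[CH:1]=[CH:8]\C=O` bears a methyl group and its neighbour C8 bears a formyl group. In `[CH2:5]=[S+:3][O-:2]`, S3 carries a positive formal charge and stands between a methylene end, C5, and a negatively charged oxygen end, O2. As drawn, the reaction is `[CH2:5]=[S+:3][O-:2].C/[CH:1]=[CH:8]\C=O>>C[C@@H:1]1[CH2:5][S:3][O:2][C@@H:8]1C=O`. The step drawn here, read from left to right, is a 1,3-dipolar cycloaddition of a sulfine (a thiocarbonyl oxide) to an alkene. C5-C1 and O2-C8 form as new bonds, while C1-C8 and C5-S3 each drop to a single bond. The ring of the drawn product runs through C1, C5, S3, O2 and C8, five atoms in all.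

The forecaster reasoned that the carbon-sulfur pi bond of the sulfine should be easy to disrupt and that the formyl group should activate the alkene. Both features should hold the barrier under that of a carbon-only cycloaddition. Loss of conjugation in the alkene and the cis methyl group should raise it somewhat. For the overall change, the forecaster expected two new sigma bonds to replace a weak carbon-sulfur pi bond and an alkene pi bond. Repulsion between lone pairs across the sulfur-oxygen linkage in the ring should temper that gain; the step should still run clearly downhill.

A convention comes first: unless something else is named, an energy here is an electronic energy at ωB97M-V/def2-TZVP on geometries from B3LYP-D3(BJ)/def2-SVP in the gas phase, and a barrier is counted from the separated molecules. The calculation gives a 19.5 kcal/mol barrier in electronic energy above the separated molecules at ωB97M-V/def2-TZVP//B3LYP-D3(BJ)/def2-SVP in the gas phase. The blind forecast of 13.0 kcal/mol for the barrier in electronic energy above the separated molecules at ωB97M-V/def2-TZVP//B3LYP-D3(BJ)/def2-SVP in the gas phase lies 6.5 kcal/mol under the calculated value. The first correction yields a 21.5 kcal/mol barrier in electronic energy with zero-point energy above the separated molecules at ωB97M-V/def2-TZVP//B3LYP-D3(BJ)/def2-SVP in the gas phase. The next kind of energy brings a 20.6 kcal/mol barrier in enthalpy above the separated molecules at ωB97M-V/def2-TZVP//B3LYP-D3(BJ)/def2-SVP in the gas phase. The step then shows a 34.2 kcal/mol barrier in free energy (harmonic, 1 atm) above the separated molecules at ωB97M-V/def2-TZVP//B3LYP-D3(BJ)/def2-SVP in the gas phase. The treatment of low modes after Grimme gives each vibration an entropy between that of a harmonic oscillator and that of a free rotor, closer to the rotor the softer the vibration, and it leaves zero-point energy and enthalpy harmonic. That treatment brings a 34.4 kcal/mol barrier in free energy (low modes after Grimme, 1 atm) above the separated molecules at ωB97M-V/def2-TZVP//B3LYP-D3(BJ)/def2-SVP in the gas phase. A change of standard state leads to a 32.3 kcal/mol barrier in free energy (harmonic, 1 M) above the separated molecules at ωB97M-V/def2-TZVP//B3LYP-D3(BJ)/def2-SVP in the gas phase. The same standard state with the low-mode treatment brings a 32.5 kcal/mol barrier in free energy (low modes after Grimme, 1 M) above the separated molecules at ωB97M-V/def2-TZVP//B3LYP-D3(BJ)/def2-SVP in the gas phase.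

The step ends with a reaction energy of -33.6 kcal/mol in electronic energy between the separate, relaxed molecules of the two sides at ωB97M-V/def2-TZVP//B3LYP-D3(BJ)/def2-SVP in the gas phase. The blind forecast of -31.0 kcal/mol for the reaction energy in electronic energy between the separate, relaxed molecules of the two sides at ωB97M-V/def2-TZVP//B3LYP-D3(BJ)/def2-SVP in the gas phase lies 2.6 kcal/mol over the calculated value. The path itself has a reaction energy of -27.9 kcal/mol in electronic energy between the minima at the two ends of the path at ωB97M-V/def2-TZVP//B3LYP-D3(BJ)/def2-SVP in the gas phase. The same path also has a reaction energy of -32.9 kcal/mol in electronic energy between the minima at the two ends of the path at B3LYP-D3(BJ)/def2-SVP in the gas phase.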